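`Cc1cc(-c2cccc(Cl)c2)c[c:3]([N:8]=[N+:1]=[N-:5])[n:2]1`

Notes on this step, for later use.

The core is a pyridine ring, six-membered with one ring nitrogen, and that nitrogen is N2. On one side N2 is bonded to a ring carbon carrying a methyl group. On the other side it is bonded to C3, which carries the azide group through N8. The azide chain runs from C3 through N8 and N1 to N5, with N5 as its terminal atom. As drawn, N1 has the formal plus charge and N5 the formal minus charge. Opposite N2 in the ring stands the carbon that holds the aryl group, a phenyl ring with chlorine meta to the point of attachment.

The reaction as drawn: `Cc1cc(-c2cccc(Cl)c2)c[c:3]([N:8]=[N+:1]=[N-:5])[n:2]1>>Cc1cc(-c2cccc(Cl)c2)c[c:3]2[n:8][n:1][n:5][n:2]12`.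

The step drawn here, read from left to right, is an azide-tetrazole ring closure.

Reading the two sides against each other, N2-N5 is the bond that forms. To close the ring, the terminal N5 has to bond to the ring nitrogen N2. The product as drawn carries no formal charges and has a five-membered ring fused onto the six-membered one. The atoms of the new ring are C3, N8, N1, N5 and N2, and C3 and N2 now belong to both rings. The methyl group and the chlorophenyl group are drawn in the same places on both sides.

Conventions for the numbers from here on: unless something else is named, an energy here is an electronic energy at B3LYP-D3(BJ)/def2-SVP in the gas phase and a barrier is counted from the minimum at the reactant end of the path. Also, by bond order is meant the Wiberg bond order in the IAO basis. The path has a single stage.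

The bond to watch is N2-N5. At 2% of the stretch of the path in which the bonds change, the electronic energy at B3LYP-D3(BJ)/def2-SVP in the gas phase is 13.9 kcal/mol above the minimum at the reactant end of the path, with N2-N5 at 2.45 Å (bond order 0.09).

Where does the transition state lie in that stretch? The transition state comes at 46% of the stretch of the path in which the bonds change.

How high is it? The calculation finds a 19.8 kcal/mol barrier at B3LYP-D3(BJ)/def2-SVP in the gas phase, in electronic energy, above the minimum at the reactant end of the path. Right beside it stands a 19.6 kcal/mol barrier at ωB97M-V/def2-TZVP//B3LYP-D3(BJ)/def2-SVP in the gas phase, in electronic energy, above the minimum at the reactant end of the path.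

Is this transition state early or late? Early or late is judged here by the bond order: the forming bond has come 36% of its way at the transition state (early under 40%, late over 60%), which makes it early; the place on the way, in per cent of the stretch, is a second measure.

And where does N2-N5 reach the middle of its change? N2-N5 has made half of its change by 60% of the stretch of the path in which the bonds change.

Now N2-N5 again. At 73% of the stretch of the path in which the bonds change, the electronic energy at B3LYP-D3(BJ)/def2-SVP in the gas phase is 15.7 kcal/mol above the minimum at the reactant end of the path, with N2-N5 at 1.71 Å (bond order 0.78).

At 73% of that stretch the path is not yet at its end: the energy there lies 16.2 kcal/mol above the minimum at the product end of the path. The step as a whole comes out with a -0.5 kcal/mol reaction energy at B3LYP-D3(BJ)/def2-SVP in the gas phase, in electronic energy, between the minima at the two ends of the path.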